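`CCO[C:10](C)=[CH2:4].C[C:3](=[O:2])[O:9][OH:1]`

Notes to self on the bookkeeping of this oxygen transfer. C4-O1 forms and C10-O1 forms, and H1-O2 forms as well. O1-H1 breaks and O1-O9 breaks. Two molecules go in: the alkene `CCO[C:10](C)=[CH2:4]` and the peroxy acid `C[C:3](=[O:2])[O:9][OH:1]`. Two come out: `CCO[C@:10]1(C)[CH2:4][O:1]1` and `C[C:3]([OH:2])=[O:9]`.

Reading the drawings. C10 bears the ethoxy group and a methyl group, while C4 is the methylene end of the double bond. O1 is the outer oxygen of the peroxy acid and holds H1. O9 links O1 to the carbonyl carbon C3, and O2 is the carbonyl oxygen. In the product O1 bridges C4 and C10, so a three-membered ring of two carbons and one oxygen closes. C4-C10 drops to a single bond. On the acid side H1 ends on O2. O9-C3 rises to a double bond and C3-O2 drops to a single bond, so the two oxygens on C3 trade roles. All of that is written as one step with one saddle point.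

How high is that saddle point above the two separate reactants, and what does the step give back? Convention for everything below: the level is B3LYP-D3(BJ)/def2-SVP in the gas phase and the energies are given in electronic energy, unless something else is named; a barrier is counted from the separated molecules. The optimisation itself yields an 8.2 kcal/mol barrier in electronic energy above the separated molecules at B3LYP-D3(BJ)/def2-SVP in the gas phase. For the whole step it has a reaction energy of -46.9 kcal/mol in electronic energy between the separate, relaxed molecules of the two sides at B3LYP-D3(BJ)/def2-SVP in the gas phase.

The saddle point and the minima on both sides were optimised only there; every other entry is a single point on those structures. What do the other levels say about this same stationary point?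

Start with the level that keeps the method and swaps the basis set. There I get a 6.8 kcal/mol barrier in electronic energy above the separated molecules at B3LYP-D3(BJ)/6-31G(d)//B3LYP-D3(BJ)/def2-SVP in the gas phase. As a difference, going from B3LYP-D3(BJ)/def2-SVP to B3LYP-D3(BJ)/6-31G(d)//B3LYP-D3(BJ)/def2-SVP, in electronic energy in the gas phase, lowers the barrier, counted from the separated molecules, by 1.5 kcal/mol. The step as a whole has a reaction energy of -45.4 kcal/mol in electronic energy between the separate, relaxed molecules of the two sides at B3LYP-D3(BJ)/6-31G(d)//B3LYP-D3(BJ)/def2-SVP in the gas phase.

Next the two levels whose names share the other basis set. One of them returns a 19.9 kcal/mol barrier in electronic energy above the separated molecules at ωB97X-D/def2-TZVP//B3LYP-D3(BJ)/def2-SVP in the gas phase. In terms of the shift, going from B3LYP-D3(BJ)/def2-SVP to ωB97X-D/def2-TZVP//B3LYP-D3(BJ)/def2-SVP, in electronic energy in the gas phase, raises the barrier, counted from the separated molecules, by 11.7 kcal/mol. With it comes a reaction energy of -49.3 kcal/mol in electronic energy between the separate, relaxed molecules of the two sides at ωB97X-D/def2-TZVP//B3LYP-D3(BJ)/def2-SVP in the gas phase.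

The remaining level puts down a 20.7 kcal/mol barrier in electronic energy above the separated molecules at ωB97M-V/def2-TZVP//B3LYP-D3(BJ)/def2-SVP in the gas phase. Its balance for the step is a reaction energy of -48.8 kcal/mol in electronic energy between the separate, relaxed molecules of the two sides at ωB97M-V/def2-TZVP//B3LYP-D3(BJ)/def2-SVP in the gas phase. Against the optimisation level, going from B3LYP-D3(BJ)/def2-SVP to ωB97M-V/def2-TZVP//B3LYP-D3(BJ)/def2-SVP, in electronic energy in the gas phase, raises the barrier, counted from the separated molecules, by 12.5 kcal/mol.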